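As drawn, `C[c:8]1[nH][c:5](O)[cH:7][cH:4]1>>C[C@@:8]12N[C@:5]1(O)[CH:7]=[CH:4]2` has a methyl group on C8 and a hydroxyl group on C5. The ring nitrogen carries a hydrogen and is bonded to both of these carbons, while C7 and C4 each carry one hydrogen beyond their ring bonds. Its class: steps of two public data sets, computed anew, in which bonds between the same elements form, break and change their order in the same pattern.

What is the reactant? It is a pyrrole, a five-membered ring of four carbons and one nitrogen, here with a methyl group and a hydroxyl group on the two carbons that flank the nitrogen. In the drawing with localised double bonds, these lie at C8-C4 and C5-C7, and C7-C4 is a single bond.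

Which bonds change? C5 and C8 share the nitrogen as a neighbour and have no bond between them in the reactant. C5-C8 forms across the ring. C5-C7 drops to a single bond, C8-C4 drops to a single bond, and C7-C4 rises to a double bond. Both carbon-nitrogen bonds of the ring remain, and no hydrogen changes its place.

What is new in the product `C[C@:8]12[CH:4]=[CH:7][C@@:5]1(O)N2`? It has two rings that share the new carbon-carbon bond: a three-membered ring of two carbons and the nitrogen, and a four-membered ring of carbons alone. C5 now bears the hydroxyl group, the nitrogen, C7 and C8. C8 now bears the methyl group, the nitrogen, C4 and C5. C7 and C4 each keep their hydrogen.

Geometries from B3LYP-D3(BJ)/def2-SVP; on them electronic energies in the gas phase, barriers from the minimum at the reactant end of the path. 96.7 kcal/mol at M06-2X/def2-TZVP, 95.8 kcal/mol at ωB97M-V/def2-TZVP: this step's barrier moves by -0.9 kcal/mol between the two. Of its class 60 steps are computed alike: for them that move has a median of -1.2 kcal/mol, and eight of ten lie between -1.9 kcal/mol and -0.7 kcal/mol: this step lies inside that span. In eight of ten or more of these steps the class's median, added to the barrier at M06-2X/def2-TZVP, gave the barrier at ωB97M-V/def2-TZVP to within 0.7 kcal/mol: on a next step of the class computed alike allow for that much. For this step too the sum came within the allowance: 95.5 kcal/mol, 0.3 kcal/mol from its barrier at ωB97M-V/def2-TZVP; without the median added the miss is 0.9 kcal/mol; this step is one of the 60 steps counted.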